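The task is to follow this step along its path and to state the height of its barrier: `FC(F)[C:6]#[N+:9][S-:4].CS(=O)(=O)/[N:3]=[CH:2]/C>>CS(=O)(=O)[N:3]1[S:4][N:9]=[C:6](C(F)F)[C@@H:2]1C`.

On the left, C6 carries a difluoromethyl group and is triply bonded to N9, and N9 is bonded to S4, the end of the chain; N9 bears the formal positive charge and S4 the formal negative charge. In the other partner, C2 carries a methyl group and a hydrogen and is doubly bonded to N3, and N3 carries a methanesulfonyl group. The drawing calls for two new bonds: C6-C2 forms and S4-N3 forms. Each of them joins an atom of one partner to an atom of the other. C2-N3 drops to a single bond, and C6-N9 goes from a triple bond to a double bond as drawn. S4 stays attached to N9, and the methanesulfonyl group stays on N3. The difluoromethyl group stays on C6, and the methyl group stays on C2, which is a stereocentre in the product as drawn. The product holds a five-membered ring with one sulfur atom, two nitrogen atoms and two carbon atoms. Going round that ring as drawn, N3 is joined to S4, S4 to N9, N9 to C6, C6 to C2 and C2 back to N3.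

The step drawn here, read from left to right, is a 1,3-dipolar cycloaddition of a nitrile sulfide to an imine. This way round is one of two ways in which these two partners could add; calculation alone does not settle which way such partners take in an experiment.

Now to the path. For the energies, unless something else is named, barriers are counted from the complex of the two partners and given in electronic energy, in the gas phase, at B3LYP-D3(BJ)/def2-SVP. For the bonds, bond orders are Wiberg bond orders in the IAO basis.

Where does the transition state lie on the path? The transition state comes at 36% of the stretch of the path in which the bonds change. What do C6-C2 and S4-N3 look like at that point, and what is its energy? At 36% of the stretch of the path in which the bonds change, the electronic energy at B3LYP-D3(BJ)/def2-SVP in the gas phase is 17.9 kcal/mol above the complex of the two partners, with C6-C2 at 2.09 Å (bond order 0.35), S4-N3 at 2.68 Å (0.22). How high is the barrier of the step? The calculation gives a 17.9 kcal/mol barrier at B3LYP-D3(BJ)/def2-SVP in the gas phase, in electronic energy, above the complex of the two partners and a 20.3 kcal/mol barrier at ωB97M-V/def2-TZVP//B3LYP-D3(BJ)/def2-SVP in the gas phase, in electronic energy, above the complex of the two partners. How far have the bond changes come at the transition state? Judged by how far the bond changes have come at the transition state, 30% on average (under 40% early, over 60% late), the transition state is early; the per cent of the stretch says where it lies on the way, which is another measure. The path has a single stage.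

C6, C2, S4 and N3 are again the atoms to look at, this time near the close of the stretch. At 99% of the stretch of the path in which the bonds change, the electronic energy at B3LYP-D3(BJ)/def2-SVP in the gas phase is 14.2 kcal/mol below the complex of the two partners, with C6-C2 at 1.53 Å (bond order 0.96), S4-N3 at 1.94 Å (0.82). At 99% of that stretch the path is not yet at its end: the energy there lies 6.6 kcal/mol above the minimum at the product end of the path. The step has a reaction energy of -20.8 kcal/mol at B3LYP-D3(BJ)/def2-SVP in the gas phase, in electronic energy, between the minima at the two ends of the path. B3LYP-D3(BJ)/def2-SVP puts this step's reaction energy too high: on the same geometries ωB97M-V/def2-TZVP gives -31.1 kcal/mol.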